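Reading the starting material as a bench chemist, `CC(C)C[C:8](=[S:6])[O:3][c:2]1ccccc1`, I see C8 carrying an isobutyl chain, a double bond to S6 and a single bond to O3. O3 carries the phenyl ring through the ring carbon C2, and S6 has no group of its own. The whole step is drawn as `CC(C)C[C:8](=[S:6])[O:3][c:2]1ccccc1>>CC(C)C[C:8]([S:6][c:2]1ccccc1)=[O:3]`.

The step drawn here, read from left to right, is a 1,3 shift of an aryl group from oxygen to sulfur in O-aryl thiono compounds.

Comparing the two sides, C2-S6 forms and C2-O3 breaks. Around C8 the drawing changes too: O3-C8 rises to a double bond and C8-S6 drops to a single bond. The isobutyl chain stays on C8 and the ring stays whole, so all the action falls on four atoms: C2, O3, C8 and S6.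

That leaves plain questions. How long are the two bonds to the ring carbon at the saddle point? How far has each one come? Where does that structure stand between the two ends? Which atoms give up electrons on the way there? And how high is the climb?

The calculation locates a saddle point with a single imaginary frequency of 567i cm-1. The optimised structure has C2-S6 at 2.30 Å and C2-O3 at 1.88 Å at the transition state. For scale, the oxygen bond starts from a C2-O3 distance of 1.39 Å at the reactant end of the path, and the sulfur bond ends at a C2-S6 distance of 1.78 Å at the product end of the path.

To judge progress, we need the yardstick: charges are IAO charges and bond orders are Wiberg bond orders in the IAO basis, at B3LYP-D3(BJ)/def2-SVP. The saddle point carries C2-S6 with a bond order of 0.53 at the transition state and C2-O3 with a bond order of 0.43. Around the central carbon it carries O3-C8 with a bond order of 1.50 and C8-S6 with a bond order of 1.36. Turning those into progress, C2-S6 stands at 52% of its change in bond order, and C2-O3 stands at 55% of its change in bond order. At the transition state, C2-O3 and C2-S6 are about equally far along. The transition state is central, and along the path the bonds change in one stage.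

Now the electrons. Sulfur has -0.16 e on S6 at the reactant end of the path, set against -0.06 e on S6 at the transition state. Oxygen has -0.28 e on O3 at the reactant end of the path, set against -0.35 e on O3 at the transition state. The ring carbon has 0.19 e on C2 at the reactant end of the path, set against 0.16 e on C2 at the transition state.

That brings us to the cost of the step. The level is ωB97M-V/def2-TZVP//B3LYP-D3(BJ)/def2-SVP in the gas phase, the energies are given in electronic energy and a barrier is counted from the minimum at the reactant end of the path, unless something else is named. The calculation arrives at a barrier that comes to 43.6 kcal/mol above the minimum at the reactant end of the path, in electronic energy at ωB97M-V/def2-TZVP//B3LYP-D3(BJ)/def2-SVP in the gas phase.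

Does a polar medium change that picture? At B3LYP-D3(BJ)/def2-SVP, in electronic energy, the SMD (solvation model based on density) continuum model of acetonitrile in place of the gas phase moves the barrier, counted from the reactant at its lowest located minimum, by 0.1 kcal/mol: the two values count as about the same.

And where does the step end? It closes with a reaction energy of -11.5 kcal/mol between the minima at the two ends of the path, in electronic energy at ωB97M-V/def2-TZVP//B3LYP-D3(BJ)/def2-SVP in the gas phase.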